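In `C=[C:1](OC)[O:7][CH2:4][NH2:2]>>[O:7]=[CH2:4].C=[C:1](OC)[NH2:2]`, C1 is an alkene carbon that bears a methoxy group and O7 beside its terminal methylene partner, and C4 is a methylene carbon set between O7 and the amino nitrogen N2. The steps classed with this one are steps that start from one molecule, taken from two public data sets and computed anew; they share one pattern of bonds with it: a carbon-nitrogen bond forms, a carbon-nitrogen bond breaks, a carbon-oxygen bond breaks and a carbon-oxygen single bond becomes a double bond. The class takes in which changing bonds share an atom and leaves out all else in a structure; in size the members go up to 10 non-hydrogen atoms. The reactant is an open-chain ketene acetal: C1 carries two oxygens, and one of them, O7, leads through C4 to a primary amino group. Two hydrogens stand on C4 and two on N2, and none of the reacting atoms bears a formal charge. C1, O7, C4 and N2 make up an unbranched chain, with C1 and N2 at its ends, and these two atoms are not bonded in the reactant. Two bonds break, C1-O7 and C4-N2. At the saddle point the reacting atoms form a ring of four atoms. The products are formaldehyde, `[CH2:4]=[O:7]`, where C4-O7 rises to a double bond, and `C=[C:1]([NH2:2])OC`, where the new bond C1-N2 puts the amino group on C1 in place of O7. Gas phase, electronic energies, barriers from the minimum at the reactant end of the path; the geometries come from B3LYP-D3(BJ)/def2-SVP. 61.4 kcal/mol at M06-2X/def2-TZVP, 59.1 kcal/mol at ωB97M-V/def2-TZVP: this step's barrier moves by -2.3 kcal/mol between the two. The 128 steps of its class computed alike show -2.5 kcal/mol in the median for that change, eight of ten between -3.8 kcal/mol and -1.5 kcal/mol: this step lies inside that span. A next step of this class computed alike: its barrier at M06-2X/def2-TZVP plus the class's median, give or take 1.3 kcal/mol, is what to expect at ωB97M-V/def2-TZVP: it held in eight of ten or more of these steps. This step's own barriers, 61.4 kcal/mol at M06-2X/def2-TZVP and 59.1 kcal/mol at ωB97M-V/def2-TZVP, differ by 2.3 kcal/mol; adding the median gives 58.9 kcal/mol and leaves 0.2 kcal/mol: within the allowance. The 128 steps counted include this step.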